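Notes to self, starting from the drawing: `c1ccc(-c2cccc([C:10]3=[CH:7][C:6](=[O:4])[C:9](=[O:5])[O:3]3)c2)nc1>>c1ccc(-c2cccc([C:10]([CH:7]=[C:6]=[O:4])=[O:3])c2)nc1.[C-:9]#[O+:5]`. The five-membered ring runs O3, C9, C6, C7, C10. C9 carries O5 as a carbonyl group and sits between the ring oxygen O3 and C6. C6 carries O4 as a second carbonyl group, so the two carbonyl carbons are direct neighbours. C10 bears the aryl ring with its pyridyl group, and a double bond joins it to C7, which holds one hydrogen.

As drawn, from left to right, this step is a loss of carbon monoxide from a furan-2,3-dione to an alpha-oxoketene.

O3-C9 and C9-C6 break, and C9 leaves with O5 as `[C-]#[O+]`. What stays behind is `[O:4]=[C:6]=[CH:7][C:10](=[O:3])c1cccc(-c2ccccn2)c1`. In it O3-C10 rises to a double bond, C7-C10 drops to a single bond and C6-C7 rises to a double bond.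

The forecaster reasoned that C9-C6 should be a weak link between two carbonyl carbons. It expected such a ring to lose carbon monoxide on heating alone, and it judged the barrier from that. The forecaster expected a very strong triple bond to form in the carbon monoxide. It expected the loss of a carbon-carbon and a carbon-oxygen single bond to weigh against that gain. It also expected a ketene of only moderate stability, and it concluded that the step should be uphill in electronic energy.

How high, then? What follows is electronic energy at ωB97M-V/def2-TZVP on geometries from B3LYP-D3(BJ)/def2-SVP in the gas phase wherever nothing else is named, with each barrier counted from the reactant at its lowest located minimum. The calculation gives a barrier of 28.3 kcal/mol in electronic energy above the reactant at its lowest located minimum at ωB97M-V/def2-TZVP//B3LYP-D3(BJ)/def2-SVP in the gas phase. The blind forecast of 33.0 kcal/mol for the barrier in electronic energy above the reactant at its lowest located minimum at ωB97M-V/def2-TZVP//B3LYP-D3(BJ)/def2-SVP in the gas phase was 4.7 kcal/mol too high.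

Now the kinds of energy, starting from that bare number. Adding the zero-point term gives a barrier of 25.5 kcal/mol in electronic energy with zero-point energy above the reactant at its lowest located minimum at ωB97M-V/def2-TZVP//B3LYP-D3(BJ)/def2-SVP in the gas phase. The enthalpy of activation is the difference in enthalpy between the saddle point and the reactant, which puts the zero-point and thermal terms on top of the electronic energy. For this step the calculation has a barrier of 26.2 kcal/mol in enthalpy above the reactant at its lowest located minimum at ωB97M-V/def2-TZVP//B3LYP-D3(BJ)/def2-SVP in the gas phase. The next kind brings a barrier of 24.1 kcal/mol in free energy (harmonic, 1 atm) above the reactant at its lowest located minimum at ωB97M-V/def2-TZVP//B3LYP-D3(BJ)/def2-SVP in the gas phase. Treating the low modes separately brings a barrier of 24.6 kcal/mol in free energy (low modes after Grimme, 1 atm) above the reactant at its lowest located minimum at ωB97M-V/def2-TZVP//B3LYP-D3(BJ)/def2-SVP in the gas phase. Changing the standard state gives a barrier of 24.1 kcal/mol in free energy (harmonic, 1 M) above the reactant at its lowest located minimum at ωB97M-V/def2-TZVP//B3LYP-D3(BJ)/def2-SVP in the gas phase and a barrier of 24.6 kcal/mol in free energy (low modes after Grimme, 1 M) above the reactant at its lowest located minimum at ωB97M-V/def2-TZVP//B3LYP-D3(BJ)/def2-SVP in the gas phase.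

Next comes the method: on the geometries optimised at B3LYP-D3(BJ)/def2-SVP, the saddle point's and those of the minima on both sides, the barrier in electronic energy above the reactant at its lowest located minimum in the gas phase comes to 28.5 kcal/mol at B3LYP-D3(BJ)/def2-SVP, 27.6 kcal/mol at B3LYP-D3(BJ)/6-31G(d), 29.5 kcal/mol at M06-2X/def2-TZVP, 34.8 kcal/mol at PBE0-D3(BJ)/def2-SVP and 28.3 kcal/mol at ωB97M-V/def2-TZVP. Measured against the geometry's own level, in electronic energy in the gas phase, the change from B3LYP-D3(BJ)/def2-SVP to B3LYP-D3(BJ)/6-31G(d)//B3LYP-D3(BJ)/def2-SVP moves the barrier, counted from the reactant at its lowest located minimum, by 0.9 kcal/mol, which counts as about the same. The other shift on my list: in electronic energy in the gas phase, the change from B3LYP-D3(BJ)/def2-SVP to PBE0-D3(BJ)/def2-SVP//B3LYP-D3(BJ)/def2-SVP raises the barrier, counted from the reactant at its lowest located minimum, by 6.3 kcal/mol.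

Continuum solvent comes last. For the first solvent, going from the gas phase to a conductor-like polarizable continuum model of toluene at B3LYP-D3(BJ)/def2-SVP, in electronic energy, raises the barrier, counted from the reactant at its lowest located minimum, by 1.8 kcal/mol, and going from the gas phase to the SMD (solvation model based on density) continuum model of toluene at B3LYP-D3(BJ)/def2-SVP, in electronic energy, raises the barrier, counted from the reactant at its lowest located minimum, by 2.9 kcal/mol. For the other solvent, going from the gas phase to a conductor-like polarizable continuum model of acetonitrile at B3LYP-D3(BJ)/def2-SVP, in electronic energy, raises the barrier, counted from the reactant at its lowest located minimum, by 3.3 kcal/mol, and going from the gas phase to the SMD (solvation model based on density) continuum model of acetonitrile at B3LYP-D3(BJ)/def2-SVP, in electronic energy, raises the barrier, counted from the reactant at its lowest located minimum, by 4.5 kcal/mol.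

Now where the step leads. The path closes with a reaction energy in electronic energy between the minima at the two ends of the path at ωB97M-V/def2-TZVP//B3LYP-D3(BJ)/def2-SVP in the gas phase that comes to 12.4 kcal/mol. It also shows a reaction energy in electronic energy between the minima at the two ends of the path at B3LYP-D3(BJ)/def2-SVP in the gas phase that comes to 19.2 kcal/mol. The calculation adds a reaction energy in electronic energy between the separate, relaxed molecules of the two sides at ωB97M-V/def2-TZVP//B3LYP-D3(BJ)/def2-SVP in the gas phase that comes to 14.4 kcal/mol. The blind forecast of 8.0 kcal/mol for the reaction energy in electronic energy between the separate, relaxed molecules of the two sides at ωB97M-V/def2-TZVP//B3LYP-D3(BJ)/def2-SVP in the gas phase was 6.4 kcal/mol too low.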